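The nitrone `[CH2:3]=[N+:6]([O-:7])c1ccccc1` carries a phenyl ring and a formal positive charge on N6, a formal negative charge on O7 and two hydrogens on C3. The alkene `[CH2:4]=[CH:2]C1CC1` bears a cyclopropyl ring on C2 and ends in the methylene carbon C4. The step as drawn is `c1ccc([N+:6](=[CH2:3])[O-:7])cc1.C1CC1[CH:2]=[CH2:4]>>c1ccc([N:6]2[CH2:3][CH2:4][C@@H:2](C3CC3)[O:7]2)cc1`. As drawn, from left to right, this step is a 1,3-dipolar cycloaddition of a nitrone to an alkene. In this step C3-C4 and O7-C2 form, C3-N6 drops to a single bond, and C4-C2 drops to a single bond. The product holds a five-membered ring of N6, C3, C4, C2 and O7, with the phenyl ring on N6 and the cyclopropyl ring on C2. The transition state is the endo one, and its reacting atoms form a ring of five.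

From the structures the forecaster reasoned that the phenyl group would delocalize the nitrone and slightly reduce its reactivity. It thought that the unsubstituted C3 would keep the transition state uncluttered. The cyclopropyl group should donate weakly and make C2 a better partner for O7. The forecaster expected a slight penalty from contact between the cyclopropyl ring and the nitrogen side. For the reaction energy, the forecaster reasoned that the carbon-carbon and carbon-nitrogen double bonds would give way to two new single bonds. It thought that the new carbon-oxygen bond would be comparatively weak. The forecaster expected the phenyl conjugation of the nitrone to be lost as well.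

How high is the barrier? The level is ωB97M-V/def2-TZVP//B3LYP-D3(BJ)/def2-SVP in the gas phase, the energies are given in electronic energy and a barrier is counted from the separated molecules, unless something else is named. For this saddle point the calculation gives a 9.9 kcal/mol barrier in electronic energy above the separated molecules at ωB97M-V/def2-TZVP//B3LYP-D3(BJ)/def2-SVP in the gas phase. The blind forecast of 15.0 kcal/mol for the barrier in electronic energy above the separated molecules at ωB97M-V/def2-TZVP//B3LYP-D3(BJ)/def2-SVP in the gas phase turned out 5.1 kcal/mol too high.

This figure is one of several that the same saddle point can carry, and the kind of energy comes first. With zero-point energy included, the step shows an 11.3 kcal/mol barrier in electronic energy with zero-point energy above the separated molecules at ωB97M-V/def2-TZVP//B3LYP-D3(BJ)/def2-SVP in the gas phase. The enthalpy of activation is the enthalpy of the saddle point minus the enthalpy of the separated molecules. In enthalpy the step shows a 10.8 kcal/mol barrier in enthalpy above the separated molecules at ωB97M-V/def2-TZVP//B3LYP-D3(BJ)/def2-SVP in the gas phase. The harmonic treatment of free energy yields a 23.8 kcal/mol barrier in free energy (harmonic, 1 atm) above the separated molecules at ωB97M-V/def2-TZVP//B3LYP-D3(BJ)/def2-SVP in the gas phase. With the low modes after Grimme, the step has a 24.8 kcal/mol barrier in free energy (low modes after Grimme, 1 atm) above the separated molecules at ωB97M-V/def2-TZVP//B3LYP-D3(BJ)/def2-SVP in the gas phase. On the molar standard state, the harmonic treatment yields a 21.9 kcal/mol barrier in free energy (harmonic, 1 M) above the separated molecules at ωB97M-V/def2-TZVP//B3LYP-D3(BJ)/def2-SVP in the gas phase. The Grimme treatment on that standard state yields a 22.9 kcal/mol barrier in free energy (low modes after Grimme, 1 M) above the separated molecules at ωB97M-V/def2-TZVP//B3LYP-D3(BJ)/def2-SVP in the gas phase.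

The level of theory is the next choice, on unchanged geometries. On the geometries optimised at B3LYP-D3(BJ)/def2-SVP, the saddle point's and those of the minima on both sides, the barrier in electronic energy above the separated molecules in the gas phase comes to 3.7 kcal/mol at B3LYP-D3(BJ)/def2-SVP, 3.4 kcal/mol at B3LYP-D3(BJ)/6-31G(d), 10.5 kcal/mol at M06-2X/def2-TZVP, 6.6 kcal/mol at PBE0-D3(BJ)/def2-TZVP and 9.9 kcal/mol at ωB97M-V/def2-TZVP. Taken one at a time, with B3LYP-D3(BJ)/def2-SVP as the reference, B3LYP-D3(BJ)/6-31G(d)//B3LYP-D3(BJ)/def2-SVP moves the barrier, counted from the separated molecules, by no more than 0.3 kcal/mol, in electronic energy in the gas phase: the two values count as about the same. Next, with B3LYP-D3(BJ)/def2-SVP as the reference, PBE0-D3(BJ)/def2-TZVP//B3LYP-D3(BJ)/def2-SVP gives a barrier, counted from the separated molecules, that is 2.9 kcal/mol higher, in electronic energy in the gas phase. Finally, with B3LYP-D3(BJ)/def2-SVP as the reference, M06-2X/def2-TZVP//B3LYP-D3(BJ)/def2-SVP gives a barrier, counted from the separated molecules, that is 6.8 kcal/mol higher, in electronic energy in the gas phase.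

Where the step leads comes last. The step shows a reaction energy of -39.8 kcal/mol in electronic energy between the separate, relaxed molecules of the two sides at ωB97M-V/def2-TZVP//B3LYP-D3(BJ)/def2-SVP in the gas phase. The blind forecast of -30.0 kcal/mol for the reaction energy in electronic energy between the separate, relaxed molecules of the two sides at ωB97M-V/def2-TZVP//B3LYP-D3(BJ)/def2-SVP in the gas phase turned out 9.8 kcal/mol too high. The path shows a reaction energy of -34.0 kcal/mol in electronic energy between the minima at the two ends of the path at ωB97M-V/def2-TZVP//B3LYP-D3(BJ)/def2-SVP in the gas phase. The path also shows a reaction energy of -30.0 kcal/mol in electronic energy between the minima at the two ends of the path at B3LYP-D3(BJ)/def2-SVP in the gas phase.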